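The forecaster looked at `CCC(=O)c1cc[n:6]cc1.C[C:8]1(C(F)(F)F)[O:3][O:1]1>>CCC(=O)c1cc[n+:6]([O-:3])cc1.C[C:8](C(F)(F)F)=[O:1]`, and its first thought went to the three-membered ring with its two oxygens. The step drawn here, read from left to right, is an oxidation of a pyridine at nitrogen to its N-oxide by a dioxirane. Partner A is `CCC(=O)c1cc[n:6]cc1`, which bears N6, and partner B is `C[C:8]1(C(F)(F)F)[O:3][O:1]1`, which bears O1, O3 and C8. In partner B, C8 carries a methyl group and the trifluoromethyl group besides the two ring oxygens. In partner A, a six-membered ring holds N6, and the ketone stands on the ring carbon opposite N6. As drawn, N6-O3 forms, O3-O1 breaks and O3-C8 breaks, while O1-C8 rises to a double bond.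

The forecaster pictured the lone pair on N6 attacking O3 along the axis of O3-O1. It reasoned that the trifluoromethyl group should pull electron density from the ring and make O3 strongly electrophilic. The ketone was expected to blunt the lone pair on N6 a little. The forecaster judged that a very reactive oxidant and a moderately weakened nucleophile should balance at a low barrier. The forecaster argued that trading the three-membered peroxide ring for a carbonyl and an N-oxide should release much energy. It concluded that the transition state should come early. The forecaster expected N6-O3 to be still long at that point. O3-O1 should be stretched only modestly beyond its length in the ring.

Now to the calculation. The level is ωB97M-V/def2-TZVP//B3LYP-D3(BJ)/def2-SVP in the gas phase, the energies are given in electronic energy and a barrier is counted from the complex of the two partners, unless something else is named. The step as a whole comes to a reaction energy of -31.9 kcal/mol at ωB97M-V/def2-TZVP//B3LYP-D3(BJ)/def2-SVP in the gas phase, in electronic energy, between the minima at the two ends of the path. The climb to the saddle point is a barrier of 18.7 kcal/mol at ωB97M-V/def2-TZVP//B3LYP-D3(BJ)/def2-SVP in the gas phase, in electronic energy, above the complex of the two partners. The blind forecast of 10.0 kcal/mol for the barrier in electronic energy above the complex of the two partners at ωB97M-V/def2-TZVP//B3LYP-D3(BJ)/def2-SVP in the gas phase lies 8.7 kcal/mol under the calculated value.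

Next, the geometry of the new bond. The N-oxide ends up with N6-O3 measuring 1.26 Å at the product end of the path. The optimised saddle point has N6-O3 measuring 1.80 Å at the transition state. The forecast of 1.98 Å for N6-O3 is 0.18 Å longer than the calculated value. The ring of the oxidant starts with O3-O1 measuring 1.50 Å at the reactant end of the path, and the saddle point has O3-O1 measuring 1.93 Å at the transition state. The forecast of 1.85 Å for O3-O1 is 0.08 Å shorter than the calculated value and counts as a hit. The third bond in the drawing starts with O3-C8 measuring 1.37 Å at the reactant end of the path and then stands with O3-C8 measuring 1.44 Å at the transition state.

What about the electrons? Partner A brings the HOMO of partner A at -7.1 eV at B3LYP-D3(BJ)/def2-SVP, and partner B brings the LUMO of partner B at -1.4 eV at B3LYP-D3(BJ)/def2-SVP. The gap from the HOMO of partner B to the LUMO of partner A at B3LYP-D3(BJ)/def2-SVP, 6.0 eV, is larger than the gap from the HOMO of partner A to the LUMO of partner B at B3LYP-D3(BJ)/def2-SVP, 5.7 eV. Charges are IAO charges and bond orders are Wiberg bond orders in the IAO basis, at B3LYP-D3(BJ)/def2-SVP. At the saddle point, partner A has given up 0.49 e of charge at the transition state, and partner B has taken up 0.49 e of charge at the transition state. On the pyridine side the computed charges are -0.27 e on N6 at the reactant end of the path and then -0.01 e on N6 at the transition state. The oxygen that stays with the ketone has -0.23 e on O1 at the reactant end of the path and then -0.47 e on O1 at the transition state.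

The last question is how far each bond has come. The saddle point has a bond order of 0.49 for N6-O3 and a bond order of 0.46 for O3-O1. The bond order of O3-C8 at the transition state, 0.84, is larger than that of O3-O1, 0.46. For the new bond, N6-O3 has covered 38% of the way to its product bond order at the transition state. In the ring, O3-O1 has covered 53% of the way to its product bond order, and O3-C8 has covered 11% of the way to its product bond order. Over the whole set, the three forming and breaking bonds have made 34% of their change in bond order on average. As for the look of the saddle point, the blind forecast that the transition state would be early holds: this is an early transition state.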